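How high is the barrier of this step: `C1(=NCCN1)[C@H]1N(CC[N:8](C1)C(C1CC1)C1CC1)C(C1CC1)C1CC1.C([CH2:5][Br:6])=C>>C=C[CH2:5][N@+:8]1(C(C2CC2)C2CC2)CCN(C(C2CC2)C2CC2)[C@H](C2=NCCN2)C1.[Br-:6]`?

As drawn, the step is an SN2 attack on an alkyl halide by a tertiary amine.

The substrate contains a six-membered ring with two nitrogens. N8 carries two ring carbons and a carbon that bears two cyclopropyl rings. The other ring nitrogen carries the same group, and the ring carbon next to that nitrogen bears a five-membered ring with a carbon-nitrogen double bond. In the allyl bromide, C5 carries two hydrogens, the vinyl group and Br6. One bond forms, N8-C5, and one breaks, C5-Br6. In the product N8 has four carbon neighbours and a formal positive charge, and Br6 is a bromide ion.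

What do the two bonds look like at the saddle point, and what angle do N8, C5 and Br6 make there? The allyl bromide has C5-Br6 of length 1.97 Å at the reactant end of the path. The saddle point shows N8-C5 measuring 2.05 Å and C5-Br6 at 2.59 Å at the transition state, with an angle N8-C5-Br6 of 159° at the saddle. The product has N8-C5 measuring 1.53 Å at the product end.

As for bonding, GFN2-xTB supplied charges and Wiberg bond orders. How far has each bond changed at the saddle point? The calculation returns N8-C5 with a bond order of 0.33 at the saddle and C5-Br6 with a bond order of 0.43. Which partner gives up charge? In the optimised structure, the substrate has given up charge at the saddle point, and the allyl bromide has taken up charge at the saddle point.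

Now the height.

Behind both energies and geometries stands OrbMol v2, which is a neural network potential.

As for the energy, counting starts at the separate molecules, in gas-phase free energy (low modes after Grimme, 298 K, 1 atm), save where noted. This step has a barrier that comes to 30.8 kcal/mol. The barrier rests on a single initial conformer. The potential stands in for ωB97M-V in def2-TZVPD.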